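Let us put the whole thing on the board: `c1(cccc2c1nc(c(c2)[CH:3]=[O:4])Cl)-c1oc2c(n1)cccc2.N12[C:7]N(N=C2CCC1)c1ccccc1.CO>>c12nc(c(cc1cccc2-c1oc2ccccc2n1)[C@@H:3]([O-:4])[c:7]1[n+](nc2CCCn12)-c1ccccc1)Cl.CO`. C3 is a formyl carbon, double-bonded to O4, carrying one hydrogen and attached to a ring carbon of the quinoline. The next ring carbon bears the chlorine, and that carbon is bonded to the ring nitrogen. C7 sits between two ring nitrogens, and one of them carries the phenyl group. The other nitrogen is shared by two fused five-membered rings. Methanol stands on both sides of the arrow, unchanged.

The step is an addition of an N-heterocyclic carbene to an aldehyde, with methanol beside the oxygen.

On the board, C3-C7 forms and O4-C3 becomes a single bond. In the product as drawn, O4 carries the negative charge and the nitrogen bearing the phenyl group carries the positive one.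

The forecaster saw the structures, the bonds that change, the method and the questions, but no number. The forecaster reasoned that the ring nitrogen, the chlorine and the benzoxazolyl group should draw charge away from C3. It reasoned that the carbene should be a fairly weak nucleophile because of its extra ring nitrogen and its phenyl group. In the gas phase, separating charge should be costly, and the forecaster expected methanol at O4 to soften that cost. The forecaster judged that the entropy cost of bringing the partners together should be largely paid at the start. The forecaster expected C3-C7 at the saddle to be short of van der Waals contact and clearly longer than the final bond.

Now let us look at the transition state. The optimised structure has C3-C7 at 2.05 Å in the transition state. The guess of 2.05 Å for C3-C7 was right to the printed digit. Beside that we write C3-C7 measuring 1.53 Å in the path's last minimum.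

Next come the bond orders. Bond orders are Wiberg values, taken from GFN2-xTB. We add a bond order of 0.39 for C3-C7 at the transition state and a bond order of 1.55 for O4-C3.

How high is the climb? A neural network potential named OrbMol v2 gave both energies and geometries. The potential mimics ωB97M-V with def2-TZVPD. Each electronic energy includes a correction from a small network trained on similar steps at the potential's target DFT level. Barriers are counted from the path's first minimum, as gas-phase free energy (Grimme's treatment of low modes, 298 K, 1 atm); at the reactant end the molecules lie together as one complex. For this step the computation returns a 5.5 kcal/mol barrier. The blind forecast of 11.0 kcal/mol for the barrier lay 5.5 kcal/mol too high. For the whole step we write down an energy change of -5.0 kcal/mol, between the two end minima, the products lying together as one complex. The start is one located arrangement of the partners, in one conformer, which need not be the lowest. A hydrogen bond that is not drawn joins a hydroxyl hydrogen of the methanol to O4 at all three points. The thermal terms come from the uncorrected potential.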